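`C1C[N+:3]([O-:2])=[CH:4]C1.C[C:8]#[C:1]c1ccco1`

One group differs between the two reactions, and everything else stays put. The alkyne carbon C1 carries a 2-furyl ring in one member and a (methoxycarbonyl)methyl group in the other; its neighbour C8 keeps a methyl group in both, and the partner in both is the five-membered ring `[O-:2][N+:3]1=[CH:4]CCC1`, whose nitrogen N3 bears the oxygen O2 and is double-bonded to C4. The 2-furyl member, drawn with labels, runs `C1C[N+:3]([O-:2])=[CH:4]C1.C[C:8]#[C:1]c1ccco1>>C[C:8]1=[C:1](c2ccco2)[O:2][N:3]2CCC[C@H:4]21`. Its alkyne is `CC#Cc1ccco1`, and the alkyne of the other member is `CC#CCC(=O)OC`.

Two bonds form, C4-C8 and O2-C1, and a new ring closes through O2, N3, C4, C8 and C1. The changed group stands on C1, an atom that gains a bond. What has to be known? How high is the barrier in each member, what happens at the new bond on C1, what happens at the new bond on C8, and where does each step end?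

The barrier is the quantity to pin down, with its terms stated: the level is ωB97M-V/def2-TZVP//B3LYP-D3(BJ)/def2-SVP in the gas phase, the energies are given in electronic energy and a barrier is counted from the separated molecules, unless something else is named. In the calculation, going from the (methoxycarbonyl)methyl member to the 2-furyl member raises the barrier in electronic energy above the separated molecules at ωB97M-V/def2-TZVP//B3LYP-D3(BJ)/def2-SVP in the gas phase by 3.7 kcal/mol, from 12.0 kcal/mol to 15.7 kcal/mol.

That is an energy; the structures at the saddle points still have to be looked at. The group stands on C1. The bond to ask about now is O2-C1, the one that closes on that carbon. How long is it at each transition state? O2-C1 at the transition state of the 2-furyl member, 2.19 Å, is longer than that bond at the transition state of the (methoxycarbonyl)methyl member, 2.08 Å. Then the bond at the neighbouring carbon: what distance separates C4 from C8? The optimised structures have a C4-C8 distance of 2.15 Å at the transition state of the 2-furyl member, beside a C4-C8 distance of 2.18 Å at the transition state of the (methoxycarbonyl)methyl member.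

A distance gives no share of a bond's change, and for that a sceptic needs bond orders. Here the bond orders are of Wiberg's kind, in the IAO basis, at B3LYP-D3(BJ)/def2-SVP. How much of each bond's change has been made at the transition state? The two members are about the same in the share of its change in bond order that C4-C8 has made and the share of its change in bond order that O2-C1 has made, all at the transition state. Within the (methoxycarbonyl)methyl member, C4-C8 and O2-C1 are about equally far along at the transition state of the (methoxycarbonyl)methyl member. Where do these saddle points lie on the path? The transition state is early in both members.

Where does each step end, once the new ring is closed? By the computed energies, the reaction energy in electronic energy between the separate, relaxed molecules of the two sides at ωB97M-V/def2-TZVP//B3LYP-D3(BJ)/def2-SVP in the gas phase for the (methoxycarbonyl)methyl member, -51.2 kcal/mol, is lower than that for the 2-furyl member, -48.8 kcal/mol. A check remains, on the method that supplied the geometries: the barrier in electronic energy above the separated molecules at B3LYP-D3(BJ)/def2-SVP in the gas phase for the (methoxycarbonyl)methyl member, 6.6 kcal/mol, is lower than that for the 2-furyl member, 10.6 kcal/mol.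

Which O2-C1 distance at the transition state goes with the lower barrier?

In this pair the lower barrier in electronic energy above the separated molecules at ωB97M-V/def2-TZVP//B3LYP-D3(BJ)/def2-SVP in the gas phase goes with the shorter O2-C1 distance at the transition state.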